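How high is the barrier of this step, when one saddle point can be quoted as several numbers?

Begin with the drawing: `COC/[CH:4]=[CH:9]/[CH:6]=[CH2:2].FC[CH:1]=[O:5]>>COC[C@H:4]1[CH:9]=[CH:6][CH2:2][C@H:1](CF)[O:5]1`. C4 carries the methoxymethyl group, and C2 is a bare methylene end. C1 is the aldehyde carbon and bears the fluoromethyl group, and O5 is its oxygen. C2-C1 and C4-O5 form. C6-C9 rises to a double bond, while C2-C6, C9-C4 and C1-O5 each drop to a single bond. The product is a six-membered ring holding O5.

The step drawn here, read from left to right, is a hetero-Diels-Alder reaction of a diene with a heterodienophile.

The forecaster reasoned that the fluoromethyl group would make the aldehyde a better partner for the diene. The forecaster argued that the two pi systems would have to be brought close and distorted, and that this should set the height of the barrier. The forecaster expected a carbon-carbon pi bond and a carbon-oxygen pi bond to be traded for a sigma bond of each kind. The strong carbonyl pi bond should leave the step less exothermic than an all-carbon case, but the electronic energy should still fall.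

Now to the number itself. The level is ωB97M-V/def2-TZVP//B3LYP-D3(BJ)/def2-SVP in the gas phase, the energies are given in electronic energy and a barrier is counted from the separated molecules, unless something else is named. The transition state computed for this step is the exo one; the endo one lies lower in energy. The calculation places the saddle point at a barrier of 21.4 kcal/mol at ωB97M-V/def2-TZVP//B3LYP-D3(BJ)/def2-SVP in the gas phase, in electronic energy, above the separated molecules. The blind forecast of 27.0 kcal/mol for the barrier in electronic energy above the separated molecules at ωB97M-V/def2-TZVP//B3LYP-D3(BJ)/def2-SVP in the gas phase proved 5.6 kcal/mol too high.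

That is one kind of energy among several. Next comes a barrier of 23.9 kcal/mol at ωB97M-V/def2-TZVP//B3LYP-D3(BJ)/def2-SVP in the gas phase, in electronic energy with zero-point energy, above the separated molecules.

The enthalpy of activation is the heat content of the saddle point minus that of the separated molecules, with zero-point and thermal energy included. For this step it appears as a barrier of 22.8 kcal/mol at ωB97M-V/def2-TZVP//B3LYP-D3(BJ)/def2-SVP in the gas phase, in enthalpy, above the separated molecules. Moving to free energy brings a barrier of 37.4 kcal/mol at ωB97M-V/def2-TZVP//B3LYP-D3(BJ)/def2-SVP in the gas phase, in free energy (harmonic, 1 atm), above the separated molecules. A different treatment of the low modes gives a barrier of 37.8 kcal/mol at ωB97M-V/def2-TZVP//B3LYP-D3(BJ)/def2-SVP in the gas phase, in free energy (low modes after Grimme, 1 atm), above the separated molecules. Changing the standard state gives a barrier of 35.5 kcal/mol at ωB97M-V/def2-TZVP//B3LYP-D3(BJ)/def2-SVP in the gas phase, in free energy (harmonic, 1 M), above the separated molecules, and with those low modes a barrier of 35.9 kcal/mol at ωB97M-V/def2-TZVP//B3LYP-D3(BJ)/def2-SVP in the gas phase, in free energy (low modes after Grimme, 1 M), above the separated molecules.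

Now hold the structures fixed and change the method. Level after level on the same structures (the saddle point and the minima on both sides, from B3LYP-D3(BJ)/def2-SVP), the barrier in electronic energy above the separated molecules in the gas phase reads 15.0 kcal/mol at B3LYP-D3(BJ)/def2-SVP, 19.6 kcal/mol at B3LYP-D3(BJ)/def2-TZVP, 13.7 kcal/mol at PBE0-D3(BJ)/def2-SVP, 22.9 kcal/mol at ωB97X-D/def2-TZVP and 21.4 kcal/mol at ωB97M-V/def2-TZVP. Going from B3LYP-D3(BJ)/def2-SVP to B3LYP-D3(BJ)/def2-TZVP//B3LYP-D3(BJ)/def2-SVP, in electronic energy in the gas phase, raises the barrier, counted from the separated molecules, by 4.6 kcal/mol, and going from B3LYP-D3(BJ)/def2-SVP to PBE0-D3(BJ)/def2-SVP//B3LYP-D3(BJ)/def2-SVP, in electronic energy in the gas phase, lowers the barrier, counted from the separated molecules, by 1.3 kcal/mol. Likewise, going from B3LYP-D3(BJ)/def2-SVP to ωB97X-D/def2-TZVP//B3LYP-D3(BJ)/def2-SVP, in electronic energy in the gas phase, raises the barrier, counted from the separated molecules, by 7.9 kcal/mol.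

Solvent comes last: the barrier, counted from the separated molecules, rises by 1.9 kcal/mol on the way from the gas phase into a conductor-like polarizable continuum model of acetonitrile, at B3LYP-D3(BJ)/def2-SVP, in electronic energy. The barrier, counted from the separated molecules, rises by 1.8 kcal/mol on the way from the gas phase into the SMD (solvation model based on density) continuum model of acetonitrile, at B3LYP-D3(BJ)/def2-SVP, in electronic energy, and the barrier, counted from the separated molecules, rises by 1.1 kcal/mol on the way from the gas phase into the SMD (solvation model based on density) continuum model of toluene, at B3LYP-D3(BJ)/def2-SVP, in electronic energy.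

Where does the step lead? The path ends at a reaction energy of -27.4 kcal/mol at ωB97M-V/def2-TZVP//B3LYP-D3(BJ)/def2-SVP in the gas phase, in electronic energy, between the minima at the two ends of the path. The geometry's own level has a reaction energy of -23.6 kcal/mol at B3LYP-D3(BJ)/def2-SVP in the gas phase, in electronic energy, between the minima at the two ends of the path. The separated molecules give a reaction energy of -30.8 kcal/mol at ωB97M-V/def2-TZVP//B3LYP-D3(BJ)/def2-SVP in the gas phase, in electronic energy, between the separate, relaxed molecules of the two sides. The blind forecast of -21.0 kcal/mol for the reaction energy in electronic energy between the separate, relaxed molecules of the two sides at ωB97M-V/def2-TZVP//B3LYP-D3(BJ)/def2-SVP in the gas phase proved 9.8 kcal/mol too high.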